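Start with the groups at the reacting atoms, in the reaction as drawn: `C[C:2](C(F)F)=[CH2:4].O=[N+]([O-])c1cccc([C:1](=[O:10])[O:5][OH:8])c1>>C[C@:2]1(C(F)F)[CH2:4][O:8]1.O=[N+]([O-])c1cccc([C:1]([OH:10])=[O:5])c1`. As drawn, from left to right, this step is an epoxidation of an alkene by a peracid (the Prilezhaev reaction).

The alkene `[CH2:4]=[C:2](C)C(F)F` has its carbon-carbon double bond between C2 and C4. C2 is the substituted end: it carries a methyl group and a difluoromethyl group and has no hydrogen. C4 is a plain methylene end, with two hydrogens and no other group. The difluoromethyl carbon holds two fluorines and one hydrogen and is bonded directly to C2, so the fluorines stand two bonds from that alkene carbon.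

The peracid `[O:10]=[C:1]([O:5][OH:8])c1cccc([N+](=O)[O-])c1` is a benzene ring with two substituents in a meta relationship, a nitro group and the peracid group. The nitro group carries no label, and none of its bonds changes. In the peracid group, the carbonyl carbon C1 is attached to the ring, double bonded to O10 and single bonded to O5. O5 is linked to O8, and O8 bears H8. That makes a chain of C1, O5, O8 and H8, with O10 as a second oxygen on C1.

O8 is the atom that changes partners. C4-O8 forms and C2-O8 forms, both in the same step. O8-O5 breaks and O8-H8 breaks. C4-C2 drops to a single bond. H8 stays within the peracid molecule's atoms: H8-O10 forms. At the carbonyl carbon, O5-C1 rises to a double bond and C1-O10 drops to a single bond.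

New in the products are a three-membered ring of two carbons and one oxygen, in which C2 is a stereocentre bearing the methyl and difluoromethyl groups, and a carboxylic acid group on the nitro-substituted benzene ring.

Counted from the separated molecules; in this class two molecules meet at the saddle point; all at B3LYP-D3(BJ)/def2-SVP, geometries and harmonic frequencies too, as ideal gases at 298.15 K and 1 atm each. A Gibbs free energy of activation adds to the electronic barrier the changes in zero-point energy, thermal enthalpy and, times minus the temperature, entropy. 11.8 kcal/mol in electronic energy, 22.9 kcal/mol in free energy: a correction of +11.1 kcal/mol. The entropy term alone comes to +11.4 kcal/mol: at the saddle point two molecules move as one unit, and free motion has turned into vibration. 177 reactions of the class are counted: their median correction is +10.8 kcal/mol, and four of five run from +10.2 kcal/mol to +11.8 kcal/mol; here it lies inside that range. Adding 10.8 kcal/mol to the electronic barrier of each of these reactions gave the one in free energy to within 1.0 kcal/mol in at least four cases in five: the margin to keep. Here: 22.6 kcal/mol by the sum, 22.9 kcal/mol by the calculation: 0.3 kcal/mol apart, inside the margin.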